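Take the groups first, before anything moves. In the five-membered ring of `COC(=O)[C:5]1=[CH:3]C[CH:2]=[CH:7]1`, C5 carries the ester group and stands next to C3. C3 and C2 are joined through the ring methylene, and C7 links C2 to C5. In `CCC[CH:6]=[O:8]`, C6 carries the propyl chain and is double-bonded to O8.

Here is the step as drawn: `COC(=O)[C:5]1=[CH:3]C[CH:2]=[CH:7]1.CCC[CH:6]=[O:8]>>CCC[C@H:6]1[C@@H:3]2C[C@@H:2]([CH:7]=[C:5]2C(=O)OC)[O:8]1`. The step drawn here, read from left to right, is a hetero-Diels-Alder reaction of a diene with a heterodienophile.

What has to change? C3-C6 and C2-O8 are the new bonds. C6-O8, C3-C5 and C7-C2 each drop to a single bond, and C5-C7 rises to a double bond.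

What should that cost you? The forecaster reasoned that a carbonyl group was a poor dienophile. It reasoned that the ester group lowered the electron density of the diene. The forecaster concluded that neither partner was strongly activated toward the other. It expected a barrier above that of an all-carbon dienophile.

And the balance of the reaction? The forecaster reasoned that the step traded a carbon-oxygen pi bond and a carbon-carbon pi bond for two sigma bonds. It expected a price for building the bicyclic ether and for losing the conjugation of the ester group with a diene. It still expected a net release of energy.

Now to the calculation: unless the sentence names something else, read every energy as electronic energy at ωB97M-V/def2-TZVP on geometries from B3LYP-D3(BJ)/def2-SVP in the gas phase and every barrier as measured from the separated molecules. How high is the climb? The saddle point comes out with a barrier of 21.5 kcal/mol in electronic energy above the separated molecules at ωB97M-V/def2-TZVP//B3LYP-D3(BJ)/def2-SVP in the gas phase. The blind forecast of 27.0 kcal/mol for the barrier in electronic energy above the separated molecules at ωB97M-V/def2-TZVP//B3LYP-D3(BJ)/def2-SVP in the gas phase came out 5.5 kcal/mol too high.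

But which barrier do you mean? Put in zero-point energy and you have a barrier of 24.2 kcal/mol in electronic energy with zero-point energy above the separated molecules at ωB97M-V/def2-TZVP//B3LYP-D3(BJ)/def2-SVP in the gas phase. Enthalpy comes next, with a barrier of 23.2 kcal/mol in enthalpy above the separated molecules at ωB97M-V/def2-TZVP//B3LYP-D3(BJ)/def2-SVP in the gas phase.

The free energy of activation is the difference in Gibbs free energy between the saddle point and the starting molecules.

For this step you find a barrier of 38.1 kcal/mol in free energy (harmonic, 1 atm) above the separated molecules at ωB97M-V/def2-TZVP//B3LYP-D3(BJ)/def2-SVP in the gas phase. Treat the low modes after Grimme and you have a barrier of 38.6 kcal/mol in free energy (low modes after Grimme, 1 atm) above the separated molecules at ωB97M-V/def2-TZVP//B3LYP-D3(BJ)/def2-SVP in the gas phase. Change the standard state and the harmonic treatment gives a barrier of 36.2 kcal/mol in free energy (harmonic, 1 M) above the separated molecules at ωB97M-V/def2-TZVP//B3LYP-D3(BJ)/def2-SVP in the gas phase. The Grimme treatment then gives a barrier of 36.8 kcal/mol in free energy (low modes after Grimme, 1 M) above the separated molecules at ωB97M-V/def2-TZVP//B3LYP-D3(BJ)/def2-SVP in the gas phase.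

Now keep the geometries and swap the method. Keeping the structures of the saddle point and of the minima on both sides as B3LYP-D3(BJ)/def2-SVP gave them, the barrier in electronic energy above the separated molecules in the gas phase is 17.1 kcal/mol at B3LYP-D3(BJ)/def2-SVP, 16.1 kcal/mol at B3LYP-D3(BJ)/6-31G(d), 18.3 kcal/mol at M06-2X/6-31G(d), 14.3 kcal/mol at PBE0-D3(BJ)/def2-SVP and 21.5 kcal/mol at ωB97M-V/def2-TZVP.

What does each swap do? In electronic energy in the gas phase, the change from B3LYP-D3(BJ)/def2-SVP to B3LYP-D3(BJ)/6-31G(d)//B3LYP-D3(BJ)/def2-SVP moves the barrier, counted from the separated molecules, by 1.0 kcal/mol: the two values count as about the same. Next, in electronic energy in the gas phase, the change from B3LYP-D3(BJ)/def2-SVP to M06-2X/6-31G(d)//B3LYP-D3(BJ)/def2-SVP raises the barrier, counted from the separated molecules, by 1.2 kcal/mol. Finally, in electronic energy in the gas phase, the change from B3LYP-D3(BJ)/def2-SVP to PBE0-D3(BJ)/def2-SVP//B3LYP-D3(BJ)/def2-SVP lowers the barrier, counted from the separated molecules, by 2.8 kcal/mol.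

Where does the step lead? The path ends with a reaction energy of -2.8 kcal/mol in electronic energy between the minima at the two ends of the path at ωB97M-V/def2-TZVP//B3LYP-D3(BJ)/def2-SVP in the gas phase. You also get a reaction energy of 1.2 kcal/mol in electronic energy between the minima at the two ends of the path at B3LYP-D3(BJ)/def2-SVP in the gas phase. The calculation adds a reaction energy of -12.5 kcal/mol in electronic energy between the separate, relaxed molecules of the two sides at ωB97M-V/def2-TZVP//B3LYP-D3(BJ)/def2-SVP in the gas phase. The blind forecast of -12.0 kcal/mol for the reaction energy in electronic energy between the separate, relaxed molecules of the two sides at ωB97M-V/def2-TZVP//B3LYP-D3(BJ)/def2-SVP in the gas phase came out 0.5 kcal/mol too high, which counts as a hit.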